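In `CNC[CH:4](C)[OH:9]>>CNC[C:4](C)=[O:9].[H][H]`, which atoms give up what when H9-H4 is made and C4-H4 and O9-H9 are broken, and how much does the barrier depend on the kind of calculation used?

What changes in this step is this: a hydrogen-hydrogen bond forms, a carbon-hydrogen bond breaks, a hydrogen-oxygen bond breaks and a carbon-oxygen single bond becomes a double bond; the class of this step holds steps that start from one molecule, taken from two public data sets and computed anew, that share one pattern of such changes with it. Membership goes by the changing bonds and by which of them share an atom, not by what else the molecule bears; the largest member has 9 non-hydrogen atoms.

The reactant is an open-chain amino alcohol, neutral as drawn. C4 is the carbon that carries the hydroxyl group: it bears H4, O9, a methyl group and a methylene group, and that methylene group leads on to a secondary amine nitrogen with a methyl group of its own. O9 is the hydroxyl oxygen, bonded to C4 and H9 alone. H4 and H9 stand on neighbouring atoms, one on carbon and one on oxygen, and these are the two hydrogens that leave. At the saddle point the reacting atoms C4, O9, H9 and H4 form a ring of four atoms. Two product molecules come out of the step: dihydrogen, in which H9-H4 is the new bond, and a ketone, in which C4-O9 rises to a double bond, C4 now bears O9, the methyl group and the methylene group, and O9 bears C4 alone.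

Barriers from the minimum at the reactant end of the path, in electronic energy, in the gas phase, on geometries optimised at B3LYP-D3(BJ)/def2-SVP. 89.0 kcal/mol at M06-2X/def2-TZVP, 87.5 kcal/mol at ωB97M-V/def2-TZVP: this step's barrier moves by -1.5 kcal/mol between the two. Eight of ten of the 106 steps of its class computed alike show a move between -2.7 kcal/mol and -1.4 kcal/mol, with a median of -1.8 kcal/mol: this step lies inside that span. What carries over to a next step computed alike is the barrier at M06-2X/def2-TZVP plus the class's median, with an allowance of 0.9 kcal/mol, as an estimate of the barrier at ωB97M-V/def2-TZVP: eight of ten or more of the counted steps lay inside. Taken as it is, this step's barrier at M06-2X/def2-TZVP misses the one at ωB97M-V/def2-TZVP by 1.5 kcal/mol; adding the median gives 87.2 kcal/mol and leaves 0.3 kcal/mol: within the allowance. This step is itself among the 106 steps counted.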